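`N#C/[CH:8]=[CH:3]/[CH:9]=[CH2:1].C/[CH:6]=[CH:2]/C#N`

Start with the drawn structures. The diene `[CH2:1]=[CH:9]/[CH:3]=[CH:8]/C#N` is the same in both reactions and carries a cyano group on C8, while its other end, C1, is a plain methylene. The alkene partner has a methyl group on C6 in both cases. The one thing that varies is the group on C2: a cyano group in `C/[CH:6]=[CH:2]/C#N`, a nitro group in `C/[CH:6]=[CH:2]/[N+](=O)[O-]`. That group sits directly on an atom that takes on a new bond. In each reaction C1-C2 forms and C8-C6 forms, which closes a ring of six carbons, as in `C[C@@H]1[C@H](C#N)C=CC[C@H]1C#N` and `C[C@H]1[C@@H](C#N)C=CC[C@@H]1[N+](=O)[O-]`. Both saddle points have the exo shape.

From the structures alone, the forecaster reasoned that the diene would still act as the giving partner toward either alkene. It thought the nitro group would pull electrons away from the alkene more strongly than the cyano group. The forecaster expected the nitro member to have the lower barrier for that reason. It also guessed that the margin would stay moderate, since the diene's own cyano group should damp the response.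

A word on the energies: barriers are counted from the separated molecules; unless something else is named they are given in electronic energy, in the gas phase, at ωB97M-V/def2-TZVP//B3LYP-D3(BJ)/def2-SVP. On the order of the two members, the blind forecast that the nitro member would have the lower barrier holds: the barrier in electronic energy above the separated molecules at ωB97M-V/def2-TZVP//B3LYP-D3(BJ)/def2-SVP in the gas phase for the nitro member, 17.7 kcal/mol, is lower than that for the cyano member, 20.8 kcal/mol. As for the size of the gap, the blind forecast of 2.5 kcal/mol for the gap by which the nitro member would lie below the other, both barriers taken in electronic energy above the separated molecules at ωB97M-V/def2-TZVP//B3LYP-D3(BJ)/def2-SVP in the gas phase, came out 0.6 kcal/mol too small, which counts as a hit. Put from one member to the other, the barrier in electronic energy above the separated molecules at ωB97M-V/def2-TZVP//B3LYP-D3(BJ)/def2-SVP in the gas phase of the cyano member lies 3.1 kcal/mol above that of the nitro member.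

Now the two transition states. For what comes next, by bond order is meant the Wiberg bond order in the IAO basis, by charge the IAO charge, at B3LYP-D3(BJ)/def2-SVP. The varied group stands on C2. The natural place to look is that atom's charge, and the calculation finds that the charge on C2 at the transition state of the cyano member, -0.19 e, is more negative than that at the transition state of the nitro member, -0.11 e. For the remaining reacting atoms and the forming bonds, the two members are about the same in the mean share of their change in bond order that the two forming bonds have made, the charge on C1, the charge on C8, the charge on C6 and the synchronicity, all at the transition state. Regarding the place of the saddle point along the path, the transition state is early in both members. At the end of the step, the reaction energy in electronic energy between the separate, relaxed molecules of the two sides at ωB97M-V/def2-TZVP//B3LYP-D3(BJ)/def2-SVP in the gas phase for the nitro member, -45.3 kcal/mol, is lower than that for the cyano member, -42.5 kcal/mol. With the energies taken at the geometry's own level, the barrier in electronic energy above the separated molecules at B3LYP-D3(BJ)/def2-SVP in the gas phase for the nitro member, 11.5 kcal/mol, is lower than that for the cyano member, 15.5 kcal/mol.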